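The ester `CC(C)[C:7](C)([CH3:5])[O:2][CH:4]=[O:1]` has its oxygen O2 on C7, a carbon with no hydrogen of its own that carries two methyl groups and an isopropyl group. One of those methyl groups is C5, and H5 is one of its hydrogens. O2 is also bonded to C4, the formyl carbon, which has its double bond to O1. With labels, the step is `CC(C)[C@@:7](C)([CH3:5])[O:2][CH:4]=[O:1]>>CC(C)[C:7](C)=[CH2:5].[O:2]=[CH:4][OH:1]`. As drawn, from left to right, this step is an ester pyrolysis (syn elimination of an acid from a carboxylic or carbonic ester). The left side is one molecule, and the right side is two: the alkene `[CH2:5]=[C:7](C)C(C)C` and formic acid `[O:2]=[CH:4][OH:1]`. On the product side H5-O1 is new, while H5-C5 and C7-O2 are gone. C5-C7 rises to a double bond, with C5 as the methylene end of the alkene. O2-C4 rises to a double bond and C4-O1 drops to a single bond. In the acid, O1 carries the former H5 and O2 is the carbonyl oxygen. In this class one molecule becomes two; each reaction energy is the difference between the separate, relaxed molecules of the two sides: what the product side has, less what the reactant side has; geometries, harmonic frequencies and energies are all computed at B3LYP-D3(BJ)/def2-SVP in the gas phase; free energies are for ideal gases at 298.15 K, each species at 1 atm. In electronic energy the reaction energy is 20.6 kcal/mol, in free energy 4.9 kcal/mol: this step's correction comes to -15.7 kcal/mol. -13.7 kcal/mol is the entropy term by itself: splitting one molecule into two trades vibration for translation and rotation; the remaining -2.0 kcal/mol of the correction comes from zero-point energy and thermal enthalpy. Class aside, over 8,144 computed steps in which one molecule becomes two, none larger than 24 non-hydrogen atoms, -15.1 kcal/mol is the median correction, and from -17.1 kcal/mol to -13.3 kcal/mol lie four in five; so a step of no known class is estimated by its electronic reaction energy less 15.1 kcal/mol, with 2.0 kcal/mol as the margin. That margin comes from the steps counted, most of which lose a small molecule, and does not hold for every class: many steps that split a molecule take off about 18 kcal/mol. In this class by itself 226 steps are counted: a median correction of -14.9 kcal/mol, with four in five from -15.9 kcal/mol to -14.0 kcal/mol; the step told here stands inside that range. To estimate the reaction energy in free energy of a further step of this class, take 14.9 kcal/mol off its electronic reaction energy and allow 1.0 kcal/mol (how far that range reaches from its median); the margins told here describe the correction's spread, not the reaction energy's accuracy. Here the rule by the count of molecules yields 5.5 kcal/mol and the calculation 4.9 kcal/mol: a gap of 0.6 kcal/mol, inside that rule's margin of 2.0 kcal/mol. Worked with the class's median, 20.6 kcal/mol less 14.9 kcal/mol comes to 5.7 kcal/mol, 0.8 kcal/mol from the computed 4.9 kcal/mol, inside the class's margin of 1.0 kcal/mol; on this step the rule by the count of molecules is the closer of the two.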